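`C[S@:7](=O)[O:3][CH2:4][C:8]#[C:6]c1cccnc1`

C6-S7 has to be made and C4-O3 has to be broken in `C[S@:7](=O)[O:3][CH2:4][C:8]#[C:6]c1cccnc1>>C[S:7](=O)(=[O:3])[C:6](c1cccnc1)=[C:8]=[CH2:4]`. The step drawn here, read from left to right, is a [2,3] rearrangement of a propargyl sulfinate to an allenyl sulfone. In the reactant, S7 is a stereocentre as drawn: it bears a methyl group, a doubly bonded oxygen and the singly bonded O3. O3 links S7 to the methylene carbon C4, and C4 is bonded to C8, one end of the C6-C8 triple bond. The other end, C6, bears a six-membered pyridine ring, attached at a ring carbon separated from the ring nitrogen by one carbon. At the saddle point the reacting atoms form a ring of five atoms. In the product, O3-S7 rises to a double bond, C8-C4 rises to a double bond, and C6-C8 drops to a double bond. S7 now bears two doubly bonded oxygens, the methyl group and C6, and C6 bears S7 and the pyridine ring. C8 is the central carbon of an allene whose other end, C4, is a terminal methylene. The geometries come from B3LYP-D3(BJ)/def2-SVP; the barriers, electronic energies in the gas phase, count from the reactant at its lowest located minimum. From B3LYP-D3(BJ)/def2-SVP to B3LYP-D3(BJ)/def2-TZVP this step's barrier goes from 34.0 kcal/mol to 27.4 kcal/mol: by -6.6 kcal/mol. In its class the 85 steps computed alike have a median move of -6.2 kcal/mol; eight of ten are found in the span from -7.2 kcal/mol to -5.6 kcal/mol: this step lies inside that span. The class's median added to the barrier at B3LYP-D3(BJ)/def2-SVP estimates the barrier at B3LYP-D3(BJ)/def2-TZVP for a next step computed alike, 1.0 kcal/mol being the allowance: among the steps counted the allowance covered eight of ten or more. Left as it stands, this step's 34.0 kcal/mol at B3LYP-D3(BJ)/def2-SVP lies 6.6 kcal/mol from its barrier at B3LYP-D3(BJ)/def2-TZVP; the sum with the median is 27.8 kcal/mol, 0.4 kcal/mol the distance left: within the allowance. The 85 steps counted include this step.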